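Note to self, reading the groups off the drawing: a ketone with a diazo group on one side of the carbonyl and an isopentyl chain on the other: `CC(C)C[CH2:3][C:6](=O)[CH:8]=[N+:5]=[N-:4]>>CC(C)C[CH2:3][CH:8]=[C:6]=O.[N:5]#[N:4]`. The step drawn here, read from left to right, is a Wolff rearrangement.

The reactant is an open chain of seven carbons carrying two nitrogens and one oxygen, with no ring anywhere. C6 is the carbonyl carbon: it bears the oxygen and has two carbon neighbours, C3 and C8. C3 is a methylene, the end of the isopentyl chain bonded to the carbonyl; its other neighbour is a second methylene, and beyond that stands the branching carbon with its two methyl groups. C8 is the diazo carbon, with one hydrogen, bonded to C6 on one side and N5 on the other. N5 carries the formal plus charge and N4, the terminal nitrogen, the formal minus charge; the molecule is neutral overall.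

Five bonds to track. C8-N5 breaks, and N5-N4 rises to a triple bond, which gives free molecular nitrogen, `N#N`. C3-C6 breaks and C3-C8 forms in the same step, so the isopentyl chain leaves C6 for C8. C6-C8 rises to a double bond. The product `CC(C)C[CH2:3][CH:8]=[C:6]=O` is a ketene: C6 now bears two double bonds, one to C8 and one to the oxygen, and C8 bears the chain and its hydrogen, with no formal charges left. The rest of the chain, from the second methylene out to the methyl groups, has no bond change as drawn.

Both barriers count from the reactant at its lowest located minimum, at B3LYP-D3(BJ)/def2-SVP in the gas phase, with geometries and harmonic frequencies of that level; in this class one molecule passes through the saddle point. Vibrations keep half a quantum each even at absolute zero: the zero-point energy; its change on the way to the saddle point goes into the barrier. In electronic energy 43.1 kcal/mol, with zero-point energy 39.9 kcal/mol: this reaction's correction comes to -3.2 kcal/mol. 104 reactions counted for the class: a median correction of -3.6 kcal/mol, four in five between -3.9 kcal/mol and -3.3 kcal/mol. Among these reactions a correction of -3.6 kcal/mol brought the electronic barrier to the one with zero-point energy, within a margin of 0.3 kcal/mol, in at least four cases in five. What the median correction gives here, 39.5 kcal/mol, misses the computed 39.9 kcal/mol by 0.4 kcal/mol: outside the margin. With the geometries unchanged, a better level, ωB97M-V/def2-TZVP, gives this step an electronic barrier of 34.2 kcal/mol.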